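In `C[Si](C)(C)C[N+:3]([BH-:5](C)C)=[CH2:7]>>C[Si](C)(C)C[N:3]([B:5](C)C)[CH3:7]`, the bond to make is H5-C7 and the bond to break is B5-H5. As drawn, from left to right, this step is a hydride shift from boron to carbon in the Lewis adduct of a borane and an imine. The step starts from the Lewis adduct of the borane and the imine, and the B-N bond stays; the saddle point and the path are computed here for that adduct alone, in the gas phase. The reactant is `C[Si](C)(C)C[N+:3]([BH-:5](C)C)=[CH2:7]`, one molecule with two formal charges. N3 carries the positive charge and has three neighbours: B5, C7 and the methylene carbon of a trimethylsilylmethyl group. C7 is a methylene end, joined to N3 by a double bond and carrying two hydrogens. B5 carries the negative charge and has four neighbours: N3, two methyl groups and the hydrogen H5. B5 and C7 are both bonded to N3, and H5 passes from the one to the other. The product is `C[Si](C)(C)C[N:3]([B:5](C)C)[CH3:7]`. What is new in it is the H5-C7 bond: C7 now bears three hydrogens and is a methyl group on N3, and C7-N3 drops to a single bond. B5 now has three neighbours, N3 and its two methyl groups, and the formal charges on B5 and N3 are gone. Both barriers are electronic energies in the gas phase, counted from the reactant at its lowest located minimum, on geometries from B3LYP-D3(BJ)/def2-SVP. This step's barrier is 29.5 kcal/mol at B3LYP-D3(BJ)/def2-SVP and 29.9 kcal/mol at B3LYP-D3(BJ)/def2-TZVP: it moves by +0.4 kcal/mol. That move has a median of +0.3 kcal/mol in its class (108 steps computed alike) and runs from -0.4 kcal/mol to +0.7 kcal/mol in eight of ten: this step lies inside that span. A small median move, +0.3 kcal/mol: the allowance is what to mind; take what B3LYP-D3(BJ)/def2-SVP gives for the barrier of a next step computed alike, add the class's median, and the result estimates the B3LYP-D3(BJ)/def2-TZVP barrier within an allowance of 0.7 kcal/mol: among the steps counted the allowance covered eight of ten or more. Before anything is added, this step's two barriers stand 0.4 kcal/mol apart; the sum with the median, 29.8 kcal/mol, is 0.1 kcal/mol off, within the allowance. This step belongs to the 108 steps counted.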